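In `CO[c:4]1o[cH:7][cH:2][cH:6]1.CCC/[CH:5]=[N:1]/C>>CCC[C@H:5]1[C@@H:7]2O[C@@:4](OC)([CH:6]=[CH:2]2)[N:1]1C` two bonds form, C7-C5 and C4-N1. C7 and C4 are the two ring carbons beside the ring oxygen of `CO[c:4]1[cH:6][cH:2][cH:7]o1`, and C4 carries the methoxy group. C5 and N1 are the ends of the double bond of `CCC/[CH:5]=[N:1]/C`; C5 carries the propyl group and N1 the methyl group. C5-N1 drops to a single bond. C7-C2 drops to a single bond, C6-C4 drops to a single bond, and C2-C6 rises to a double bond. In the product `CCC[C@H:5]1[C@H:7]2[CH:2]=[CH:6][C@:4](OC)(O2)[N:1]1C` the ring oxygen bridges C7 and C4. The reacting atoms form a ring of six atoms at the transition state, and the path is endo, with the propyl group as the reference group.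

The step drawn here, read from left to right, is a hetero-Diels-Alder reaction of a diene with a heterodienophile.

What does one number for the barrier of this step stand for? From which starting point is it counted, in which kind of energy, at which level and in which medium?

An energy needs a convention before it can be quoted. Unless something else is named, barriers are counted from the separated molecules and given in electronic energy, in the gas phase, at ωB97M-V/def2-TZVP//B3LYP-D3(BJ)/def2-SVP. This saddle point carries a barrier of 26.7 kcal/mol in electronic energy above the separated molecules at ωB97M-V/def2-TZVP//B3LYP-D3(BJ)/def2-SVP in the gas phase.

Is there a second starting point? There is: the complex of the two partners, a minimum of its own. How far apart do the two zeros lie? Counted from the complex of the two partners the barrier in electronic energy at B3LYP-D3(BJ)/def2-SVP in the gas phase is 7.3 kcal/mol higher than counted from the separated molecules. One caution: in a basis of this size each partner borrows the other's basis functions once the two are close, which lowers the complex and the transition state by a few kcal/mol against the separated molecules (basis-set superposition).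

What does the count from the complex come to with the energies named at the start? The same saddle point carries a barrier of 32.6 kcal/mol in electronic energy above the complex of the two partners at ωB97M-V/def2-TZVP//B3LYP-D3(BJ)/def2-SVP in the gas phase.

Now the geometries stay as they are and only the method for the energy changes. What happens to the number? With the saddle point and the minima on both sides kept as optimised at B3LYP-D3(BJ)/def2-SVP, the barrier in electronic energy above the separated molecules in the gas phase comes to 24.3 kcal/mol at B3LYP-D3(BJ)/def2-SVP, 23.3 kcal/mol at B3LYP-D3(BJ)/6-31G(d), 23.8 kcal/mol at M06-2X/6-31G(d), 25.7 kcal/mol at ωB97X-D/def2-SVP and 26.7 kcal/mol at ωB97M-V/def2-TZVP.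

Each of these can also be set against the level of the geometry. Going from B3LYP-D3(BJ)/def2-SVP to M06-2X/6-31G(d)//B3LYP-D3(BJ)/def2-SVP, in electronic energy in the gas phase, moves the barrier, counted from the separated molecules, by 0.5 kcal/mol: the two values count as about the same. Next comes the second comparison: going from B3LYP-D3(BJ)/def2-SVP to ωB97X-D/def2-SVP//B3LYP-D3(BJ)/def2-SVP, in electronic energy in the gas phase, raises the barrier, counted from the separated molecules, by 1.4 kcal/mol.

Does a continuum around the molecules move the barrier? Going from the gas phase to a conductor-like polarizable continuum model of acetonitrile at B3LYP-D3(BJ)/def2-SVP, in electronic energy, moves the barrier, counted from the separated molecules, by 0.1 kcal/mol: the two values count as about the same. Next, going from the gas phase to the SMD (solvation model based on density) continuum model of acetonitrile at B3LYP-D3(BJ)/def2-SVP, in electronic energy, moves the barrier, counted from the separated molecules, by 0.5 kcal/mol: the two values count as about the same. Then, going from the gas phase to a conductor-like polarizable continuum model of toluene at B3LYP-D3(BJ)/def2-SVP, in electronic energy, moves the barrier, counted from the separated molecules, by 0.0 kcal/mol: the two values count as about the same. Last, going from the gas phase to the SMD (solvation model based on density) continuum model of toluene at B3LYP-D3(BJ)/def2-SVP, in electronic energy, moves the barrier, counted from the separated molecules, by 0.0 kcal/mol: the two values count as about the same.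

Where does the step lead, once both new bonds stand? The path has a reaction energy of 8.3 kcal/mol in electronic energy between the minima at the two ends of the path at B3LYP-D3(BJ)/def2-SVP in the gas phase. The step has a reaction energy of 1.6 kcal/mol in electronic energy between the minima at the two ends of the path at ωB97M-V/def2-TZVP//B3LYP-D3(BJ)/def2-SVP in the gas phase.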